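Here is the reaction on the board today: `c1c2c(c(nn[c:7]2[O-:4])-n2ncnc2)ccc1.[Br:3][CH2:2]C=C>>C=C[CH2:2][O:4][c:7]1nnc(c2ccccc21)-n1ncnc1.[Br-:3]`. The forecaster pictured O4 attacking C2 from the back with bromide leaving on the opposite side. The drawing shows a displacement of halide from an alkyl halide by an aryloxide. Now read the drawing with me. On the left you have the substrate, `c1c2c([c:7]([O-:4])nnc2-n2cncn2)ccc1`, an anion with its formal charge on O4, and O4 is bonded to C7 of the ring. Beside it stands the allyl bromide, `C([CH2:2][Br:3])=C`. Between the two sides, O4-C2 forms and C2-Br3 breaks.

What would you make of that oxygen? The forecaster judged O4 a fairly weak nucleophile for an oxygen anion. It reasoned that the charge is spread over the oxygen, the ring nitrogens and the fused benzo ring. It thought the triazolyl group would stabilize the anion further. The forecaster argued that the vinyl group should help at C2.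

And the barrier, how high should you put it? The forecaster reasoned that an anion and a halide should attract each other strongly. It expected the electronic energy of the transition state to lie near the separated reactants. It assumed that joining two molecules at standard state would cost free energy, and that this cost would make up the barrier.

What about the changing bonds? The forecaster expected C2-Br3 to be stretched at the transition state. It expected O4-C2 to be long there, compared with the product.

Now to the calculation. The origin of both energies and geometries is OrbMol v2, a neural network potential. Counting starts at the separate molecules, with gas-phase free energy (low modes treated after Grimme, 298 K, 1 atm), save where noted.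

Begin with the bond that breaks, where the allyl bromide has C2-Br3 measuring 1.98 Å in the path's first minimum. Set beside it you have C2-Br3 measuring 2.51 Å at the transition state. The forecast of 2.38 Å for C2-Br3 is 0.13 Å shorter than the calculated value.

Now the bond that forms: you read an O4-C2 distance of 2.04 Å at the saddle. The forecast of 2.03 Å for O4-C2 is 0.01 Å shorter than the calculated value. Set that against an O4-C2 distance of 1.44 Å at the end of the path.

GFN2-xTB yielded both the charges and the Wiberg bond orders. What do those say of the saddle point? The forming bond shows an O4-C2 bond order of 0.29 at the saddle, and the breaking one shows a C2-Br3 bond order of 0.46. The bond from the oxygen into the ring shows an O4-C7 bond order of 1.42. And where is the charge? The substrate has given up charge at the saddle point, and the allyl bromide has taken up charge at the transition state.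

Last, the energies. For the overall step you have a 2.7 kcal/mol reaction energy between the separated, relaxed molecules of both sides. How high is the climb? The calculation arrives at a barrier of 16.7 kcal/mol, and the blind forecast of 10.0 kcal/mol for the barrier lies 6.7 kcal/mol under the calculated value. A single initial conformer lies behind the barrier. The potential approximates ωB97M-V with def2-TZVPD. In a polar solvent, which stabilises the halide ion, such an alkylation as a rule runs downhill; the uphill reaction energy holds for the gas phase.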